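On seeing `[H]/N=[C:8](\[C:6](N)=O)[C:9](N)=[C:2](C)C` next to `C[C:2](C)([C:6](N)=O)[C:9](N)=[C:8]=N`, the forecaster thought of a shift of the carboxamide group along a chain of three carbons. The drawn structures say this much: the carbonyl carbon C6 starts on the imine carbon C8 and ends on C2, the carbon that bears the two methyl groups. C6-C8 breaks and C6-C2 forms. C9, which carries the amino group, lies between the two ends of the chain.

The forecaster pictured a bridged arrangement, with C6 partly bonded to both C8 and C2. It reasoned that a shift of this kind would be hard for a saturated carbon, but that an acyl-type carbon could use its carbonyl group to steady the bridge. It thought that the nitrogen lone pairs would help as well. Even with that help, the forecaster expected a demanding climb. The forecaster argued that the reactant should be well conjugated from the enamine through the imine into the amide, and that the product would give this up. It therefore expected the product to lie above the reactant in energy. From that, and from the doubly methylated carbon that takes the new bond, the forecaster inferred that the transition state should be late. The new bond to C2 was expected to be fairly well developed already. The bond to C8 was expected to be stretched, yet still the shorter of the two.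

Now to the energies, with the convention stated once: what follows is electronic energy at ωB97M-V/def2-TZVP on geometries from B3LYP-D3(BJ)/def2-SVP in the gas phase wherever nothing else is named, with each barrier counted from the minimum at the reactant end of the path. For this migration the calculation finds that the barrier in electronic energy above the minimum at the reactant end of the path in the gas phase, always with the saddle point and the minima on both sides as optimised at B3LYP-D3(BJ)/def2-SVP, comes to 73.3 kcal/mol at B3LYP-D3(BJ)/def2-SVP, 70.7 kcal/mol at M06-2X/def2-TZVP and 70.3 kcal/mol at ωB97M-V/def2-TZVP. Set against that last value, the blind forecast of 43.0 kcal/mol for the barrier in electronic energy above the minimum at the reactant end of the path at ωB97M-V/def2-TZVP//B3LYP-D3(BJ)/def2-SVP in the gas phase came out 27.3 kcal/mol too low. The two ends of the path are separated by a reaction energy in electronic energy between the minima at the two ends of the path at ωB97M-V/def2-TZVP//B3LYP-D3(BJ)/def2-SVP in the gas phase that comes to 9.4 kcal/mol.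

Next comes the geometry at the top of the climb, where the reacting atoms form a ring of four atoms. The optimised saddle point has a C6-C2 distance of 1.81 Å at the transition state, against a C6-C2 distance of 1.55 Å at the product end of the path. On this bond, the blind forecast of 2.15 Å for C6-C2 at the transition state came out 0.34 Å too long. The departing bond starts from a C6-C8 distance of 1.53 Å at the reactant end of the path and shows a C6-C8 distance of 1.82 Å at the transition state. The forecast of 2.02 Å for C6-C8 came out 0.20 Å too long.

What remains is how far the bonding has moved at that point. A note on terms: bond orders are Wiberg bond orders in the IAO basis and charges are IAO charges, at B3LYP-D3(BJ)/def2-SVP. The computed structure carries a C6-C2 bond order of 0.60 at the transition state and a C6-C8 bond order of 0.54. Counted as progress, C6-C2 has made 66% of its change in bond order, and C6-C8 has made 43% of its change in bond order. For the pair, the two forming and breaking bonds have made 54% of their change in bond order on average. As to where the saddle point lies along the path, the blind forecast that the transition state would be late does not hold: this is a central transition state.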